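`F[C:6]([CH:9]=[CH2:4])=[CH2:2].CN(C)C(=O)[CH:7]=[CH2:3]`

You asked: when the acrylamide stays the same and only the group on the inner carbon of the diene changes, how high is each barrier, and what else changes along with it?

Let us begin with the drawings and leave the energies aside for now. Every member adds a diene to the same partner, `[CH2:3]=[CH:7]C(=O)N(C)C`. In that partner, C3 and C7 are the two carbons of the double bond. C3 is a bare methylene end, and C7 carries the dimethylamide group. The diene is a chain of four carbons, C2, C6, C9 and C4, with C2 and C4 as its methylene ends. For the fluoro member, the labelled reaction is `F[C:6]([CH:9]=[CH2:4])=[CH2:2].CN(C)C(=O)[CH:7]=[CH2:3]>>CN(C)C(=O)[C@@H:7]1[CH2:2][C:6](F)=[CH:9][CH2:4][CH2:3]1`.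

Follow the labels through that reaction with a pencil. Two bonds form, C4-C3 and C2-C7, and no bond breaks. The reacting atoms make a ring of six atoms at the transition state. Around that ring, C3-C7 drops to a single bond, and C4-C9 and C6-C2 each drop to a single bond as well. C9-C6 rises to a double bond. In the drawn product, C2 stands between two substituted ring carbons: C6, which bears the group that varies, and C7, which bears the dimethylamide group.

Now look at what differs. The varied group sits on C6, an inner carbon of the diene. C6 gains no new bond to the acrylamide, but it is bonded directly to C2, which does. The path from C6 to the other methylene end, C4, runs through C9. The fluoro member, `[CH2:4]=[CH:9][C:6](=[CH2:2])F`, has one fluorine atom on C6. The cyano member, `[CH2:4]=[CH:9][C:6](=[CH2:2])C#N`, has a carbon on C6 that is triply bonded to nitrogen. The methyl member, `[CH2:4]=[CH:9][C:6](=[CH2:2])C`, and the trifluoromethyl member, `[CH2:4]=[CH:9][C:6](=[CH2:2])C(F)(F)F`, each have a carbon on C6 with three further single bonds, to hydrogen in one and to fluorine in the other. We can therefore sort the groups by their attached atom. Three join C6 through carbon, and one joins it through fluorine. Of the three carbon groups, only the cyano group carries a multiple bond.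

Next, hear what a forecaster expected from these drawings alone. The forecaster reasoned that the acrylamide would be a modestly electron-poor partner. It expected that the diene richest in electrons would react most easily. The forecaster thought that methyl would act as a mild donor and give the lowest barrier. The forecaster judged that fluoro would perturb the diene only slightly and should sit close behind methyl. The forecaster argued that cyano would work against the electron-poor partner, but that its conjugation should partly compensate, and it guessed third place for that member. The forecaster reasoned that trifluoromethyl would withdraw by induction alone and offer no conjugation, and that it should give the highest barrier.

Now we can turn to the calculation. For the energies that come next, unless something else is named, an energy here is an electronic energy at ωB97M-V/def2-TZVP on geometries from B3LYP-D3(BJ)/def2-SVP in the gas phase, and a barrier is counted from the separated molecules. The blind forecast that the barriers would rise in the order the methyl member, the fluoro member, the cyano member and the trifluoromethyl member does not hold: in rising order of the barrier in electronic energy above the separated molecules at ωB97M-V/def2-TZVP//B3LYP-D3(BJ)/def2-SVP in the gas phase: the trifluoromethyl member, 13.7 kcal/mol, and the cyano member, 14.7 kcal/mol, about the same; the methyl member, 16.6 kcal/mol; the fluoro member, 17.8 kcal/mol. Across the four members, the calculation gives a range of 4.1 kcal/mol between the lowest and the highest value of the barrier in electronic energy above the separated molecules at ωB97M-V/def2-TZVP//B3LYP-D3(BJ)/def2-SVP in the gas phase in the series.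

With the barriers in hand, take one other quantity at a time and keep the member names beside the numbers. Start with the whole reaction, from the separate diene and acrylamide to the six-membered ring. In the calculation, in rising order of the reaction energy in electronic energy between the separate, relaxed molecules of the two sides at ωB97M-V/def2-TZVP//B3LYP-D3(BJ)/def2-SVP in the gas phase: the trifluoromethyl member, -51.3 kcal/mol; the cyano member, -49.2 kcal/mol; the fluoro member, -48.1 kcal/mol, and the methyl member, -47.9 kcal/mol, about the same. Does the reaction energy go along with the barrier here? Among the four members, in every pair that differs in both, the lower barrier in electronic energy above the separated molecules at ωB97M-V/def2-TZVP//B3LYP-D3(BJ)/def2-SVP in the gas phase goes with the lower reaction energy between the separate, relaxed molecules of the two sides; in one further pair the barrier differs though the reaction energy does not.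

Now for the saddle point itself. For what follows, by bond order is meant the Wiberg bond order in the IAO basis, by charge the IAO charge, at B3LYP-D3(BJ)/def2-SVP. The transition state is early in all four members. Two distances describe each of these structures, one for each new bond. One new bond to measure is C4-C3, which joins the two methylene ends C4 and C3. In the optimised structures, in rising order of the length of C4-C3 at the transition state: the fluoro member, 2.08 Å, and the methyl member, 2.08 Å, about the same; the trifluoromethyl member, 2.15 Å; the cyano member, 2.19 Å. And the C4-C3 distance at the transition state: does it go with the barrier? Among the four members, in every pair that differs in both, the lower barrier in electronic energy above the separated molecules at ωB97M-V/def2-TZVP//B3LYP-D3(BJ)/def2-SVP in the gas phase goes with the longer C4-C3 distance at the transition state; in one further pair the barrier differs though that distance does not.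

The other new bond is C2-C7, which joins the methylene end beside C6 to the carbon bearing the dimethylamide group. Across the members, in rising order of the length of C2-C7 at the transition state: the cyano member, 2.36 Å; the trifluoromethyl member, 2.41 Å, and the fluoro member, 2.44 Å, and the methyl member, 2.44 Å, about the same. One fact concerns a single member: at the transition state of the methyl member, C2-C7 is less advanced than C4-C3.

One quantity remains, the charge on C2, the diene carbon bonded directly to C6. The calculation places -0.32 e on C2 at the transition state of the fluoro member and -0.24 e on C2 at the transition state of the cyano member. Beside them stand -0.27 e on C2 at the transition state of the methyl member and -0.26 e on C2 at the transition state of the trifluoromethyl member. Does the charge on C2 go with the barrier? Among the four members, in every pair that differs in both, the lower barrier in electronic energy above the separated molecules at ωB97M-V/def2-TZVP//B3LYP-D3(BJ)/def2-SVP in the gas phase goes with the less negative charge on C2 at the transition state; in one further pair the barrier differs though that charge does not.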